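`CC[C:1]([C:2](C)=[CH2:9])=[CH2:6].[CH2:3]=[O:4]>>CC[C:1]1=[C:2](C)[CH2:9][O:4][CH2:3][CH2:6]1`

`CO[C:1]([C:2](C)=[CH2:9])=[CH2:6].[CH2:3]=[O:4]>>CO[C:1]1=[C:2](C)[CH2:9][O:4][CH2:3][CH2:6]1`

The pair shown is made of two reactions of a single class: from left to right as drawn, a hetero-Diels-Alder reaction of a diene with a heterodienophile each time.

Both the ethyl member and the methoxy member have on the left-hand side formaldehyde, with its double bond C3-O4, and a diene whose carbon chain runs C9, C2, C1, C6, with a methyl group on C2 and double bonds C2-C9 and C6-C1. The right-hand side of each reaction is a single molecule, a six-membered ring containing one oxygen atom. C6-C3 and C9-O4 are new bonds, and they close the ring. C1-C2 rises to a double bond, while C6-C1, C2-C9 and C3-O4 each drop to a single bond. The one group changed is the substituent on C1: ethyl in the ethyl member, methoxy in the methoxy member. On both sides it sits on C1, an atom whose bonds change, next to C6, the atom that carries the new bond C6-C3.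

For both members the reaction energy is taken between the separate, relaxed molecules of the two sides, right-hand side less left-hand side; lower means further towards the negative; at 1.0 kcal/mol or less apart, two reaction energies are too close to call; structures are not part of the comparison: reactants and products are the gas-phase ones in both media; the reaction energies compared are electronic ones, from the single level B3LYP-D3(BJ)/def2-SVP.

In the gas phase the reaction energy of the ethyl member is -33.2 kcal/mol and that of the methoxy member -29.4 kcal/mol; the ethyl member's reaction energy is the lower of the two, by 3.8 kcal/mol.

The ethyl member has a reaction energy of -31.2 kcal/mol in a conductor-like polarizable continuum model of acetonitrile, the methoxy member one of -27.5 kcal/mol: a difference of 3.7 kcal/mol, and the ethyl member lies lower.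

The difference, the methoxy member's reaction energy less the ethyl member's, is what a formal exchange would cost or give: the methoxy member's reaction forwards together with the ethyl member's backwards.

Putting the conductor-like model of acetonitrile in place of the gas phase shifts the ethyl member's reaction energy by +2.0 kcal/mol and the methoxy member's by +1.9 kcal/mol: the difference goes from +3.8 kcal/mol to +3.7 kcal/mol, a change of 0.1 kcal/mol.

From 470 reactions of this class 479 pairs were formed and counted: a pair's difference changes by a median of 0.6 kcal/mol, against 2.1 kcal/mol for a reaction energy alone, both as sizes; in eight pairs out of ten the change is 1.3 kcal/mol or less; of 337 pairs with a lower member in the gas phase, that member is still the lower in the conductor-like model of acetonitrile in 318, the other one in 1, and the call is too close in 18; this pair is part of that count.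

For one more pair from the class, the difference in the gas phase is kept as the estimate in the conductor-like model of acetonitrile, with 1.3 kcal/mol either way covering eight cases out of ten; in 318 of the 337 ranked pairs the lower member stays the same; one reaction energy alone shifts by 2.1 kcal/mol in the median, at least double the 0.6 kcal/mol of a difference; the counts compare one setting with the other and give no verdict on the continuum model.

Carried over unchanged, this pair's difference would be off by 0.1 kcal/mol, within the 1.3 kcal/mol allowed; the ranking is the same both times: the ethyl member lies lower in the gas phase and in the conductor-like model of acetonitrile.

How often such an estimate holds was counted on some computed cases of the class; for further cases it may hold less often.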